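`C[Si](C)(C)C[C:6]1=[CH:9][CH2:4][S:3][CH:5]=[CH:2]1`

Which bonds have to be made and broken, and between which of the labelled atoms S3, C4, C5, C9, C6 and C2, is read from the drawn reaction `C[Si](C)(C)C[C:6]1=[CH:9][CH2:4][S:3][CH:5]=[CH:2]1>>C[Si](C)(C)C/[C:6]([CH:9]=[CH2:4])=[CH:2]/[CH:5]=[S:3]`. The step drawn here, read from left to right, is a six-electron ring opening of a 2H-thiopyran, in which the bond from sulfur to the saturated ring carbon breaks, to an open-chain thiocarbonyl compound with a cis middle double bond. The reactant is a six-membered ring of one sulfur and five carbons, closed in the order S3, C4, C9, C6, C2, C5, with ring double bonds C9-C6 and C2-C5. C4 is the ring methylene and bears two hydrogens; C9, C2 and C5 each bear one hydrogen. C6 bears the trimethylsilylmethyl group, whose methylene joins C6 to a silicon carrying three methyl groups. S3-C4 is the one bond that breaks, and no new bond forms between atoms that were apart. C4-C9, C6-C2 and S3-C5 each rise to a double bond, while C9-C6 and C2-C5 each drop to a single bond. In the product C4 is the methylene end of a vinyl group on C6, and S3 is a terminal thiocarbonyl sulfur bonded to C5 alone. Both barriers are electronic energies in the gas phase, counted from the reactant at its lowest located minimum, on geometries from B3LYP-D3(BJ)/def2-SVP. The barrier of this step: 22.6 kcal/mol at B3LYP-D3(BJ)/def2-SVP; 22.7 kcal/mol at B3LYP-D3(BJ)/def2-TZVP; the move, +0.1 kcal/mol. Among the 290 steps of its class computed alike the median move is +0.3 kcal/mol; between +0.1 kcal/mol and +0.7 kcal/mol lie eight of ten: this step lies at the lower edge of that span. The class's median move is small, +0.3 kcal/mol, so it is the allowance that counts; take the barrier at B3LYP-D3(BJ)/def2-SVP of a next step computed alike and add the median of its class; the barrier at B3LYP-D3(BJ)/def2-TZVP should lie within 0.4 kcal/mol of that: in the class itself that held for eight of ten or more of the steps. By themselves this step's two barriers differ by 0.1 kcal/mol; the median puts the sum at 22.9 kcal/mol, a distance of 0.2 kcal/mol: within the allowance; for this one step adding the median widens the miss. The 290 steps counted include this step. B3LYP-D3(BJ)/def2-TZVP puts this step's barrier too low: on the same geometries ωB97M-V/def2-TZVP gives 30.2 kcal/mol.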